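Start with the drawing, and with the groups that sit on and next to the reacting atoms: `C[C:5]1=[C:4](c2ccco2)[CH2:9][C:1](=O)[O:3][CH2:6]1>>C[C:5]([C:4](c1ccco1)=[CH2:9])=[CH2:6].O=[C:1]=[O:3]`. The step drawn here, read from left to right, is a retro-hetero-Diels-Alder loss of carbon dioxide from a 3,6-dihydro-2-pyranone to a diene.

What do you see on the left? You see one molecule, a six-membered ring with a single oxygen atom in it, and that ring is a cyclic ester. C1 carries the carbonyl oxygen and is bonded to the ring oxygen O3 and to C9. O3 is bonded to C6, a methylene carbon, and C9 is a methylene carbon as well. C6 is attached to C5, which bears a methyl group. C9 is attached to C4, which bears a furan ring, joined through the carbon next to the furan oxygen. C4 and C5 share the double bond of the ring.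

And on the right? There are two molecules: the open-chain diene, with C6 and C9 as its methylene ends, and carbon dioxide, built from C1, its carbonyl oxygen and O3.

Which bonds are gone? C9-C1 breaks and C6-O3 breaks. What is new? C9-C4 rises to a double bond. C5-C6 rises to a double bond. O3-C1 rises to a double bond. C4-C5 drops to a single bond, the link between the two double bonds of the diene.

Both levels are run on one set of geometries, from B3LYP-D3(BJ)/def2-SVP; electronic energies in the gas phase are used throughout; a reaction energy is the difference between the separate, relaxed molecules of the two sides. The reaction energy of this step is 6.3 kcal/mol at B3LYP-D3(BJ)/def2-SVP, -0.8 kcal/mol at B3LYP-D3(BJ)/def2-TZVP; that is a shift of -7.1 kcal/mol; so the reaction energy changes sign with the level. For this class (492 counted steps), the median shift is -6.4 kcal/mol, with eight of ten between -7.1 kcal/mol and -5.9 kcal/mol; this step is among those counted and lies at the lower end of that span. For a further step of this class, its reaction energy at B3LYP-D3(BJ)/def2-SVP less 6.4 kcal/mol stands for the one at B3LYP-D3(BJ)/def2-TZVP, give or take 0.7 kcal/mol (how far the span above reaches from its median); that margin is on the change of level alone. On this step: 6.3 kcal/mol less 6.4 kcal/mol gives -0.1 kcal/mol, where B3LYP-D3(BJ)/def2-TZVP gives -0.8 kcal/mol; the difference, 0.7 kcal/mol, is inside the margin.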